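`C/[N+:8]([CH2-:6])=[CH:3]/[C:5](C)=[O:7].c1cncc([C:10]#[CH:4])c1>>C[N:8]1[CH2:6][C:10](c2cccnc2)=[CH:4][C@H:3]1[C:5](C)=[O:7]`

`CC/[CH:3]=[N+:8](/C)[CH2-:6].c1cncc([C:10]#[CH:4])c1>>CC[C@@H:3]1[N:8](C)[CH2:6][C:10](c2cccnc2)=[CH:4]1`

Taken from left to right as drawn, the one reaction is a 1,3-dipolar cycloaddition of an azomethine ylide to an alkyne and so is the other.

The two reactions differ at one position, the group on C3: the acetyl member carries an acetyl group there, the ethyl member an ethyl group. The left-hand side of each reaction holds two molecules. In the first, a chain runs from the methylene end C6, which bears the formal negative charge, through N8, which bears the formal positive charge and a methyl group, to C3, joined to N8 by a double bond. The second, in both members, is a pyridine ring carrying an alkyne, with C10 attached to the ring and C4 at the terminal position, bearing hydrogen. The right-hand side of each reaction holds one molecule, in which C3-C4 and C6-C10 are new bonds, so a five-membered ring closes through N8, C6, C10, C4 and C3. As drawn, no link between two atoms is gone. The triple bond C4-C10 is a double bond on the right-hand side, the double bond between C3 and N8 is a single bond there, and the formal charges on C6 and N8 are gone. The changed group stands directly on C3, an atom whose bonds change, on both sides of each reaction. In the acetyl member, C5 is the atom bonded to C3, and O7 stands on C5, two bonds from C3. In the ethyl member, the group's methylene carbon is bonded to C3 and carries a methyl group.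

In the solvent model no structure is relaxed again: reactants and products stand as optimised in the gas phase; lower means further towards the negative; at 1.0 kcal/mol or less apart, two reaction energies are too close to call; a reaction energy is, for both members, the difference between the separate, relaxed molecules of the two sides, left-hand side subtracted from right-hand side; the four reaction energies are electronic energies, computed at B3LYP-D3(BJ)/def2-SVP.

In the gas phase, -68.8 kcal/mol is computed as the reaction energy of the acetyl member, -85.8 kcal/mol as that of the ethyl member: a difference of 17.0 kcal/mol, and the ethyl member lies lower.

For the reaction energy in a conductor-like polarizable continuum model of acetonitrile the calculation returns -63.9 kcal/mol for the acetyl member and -83.2 kcal/mol for the ethyl member; the two differ by 19.3 kcal/mol, with the ethyl member the lower.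

On paper, the ethyl member's reaction forwards and the acetyl member's backwards add up to an exchange, whose energy is the ethyl member's reaction energy less the acetyl member's.

The acetyl member's reaction energy shifts by +4.9 kcal/mol between the gas phase and the conductor-like model of acetonitrile; the ethyl member's shifts by +2.6 kcal/mol; the difference reads -17.0 kcal/mol in the gas phase and -19.3 kcal/mol in the conductor-like model of acetonitrile and so changes by 2.3 kcal/mol.

The count for this class covers 545 pairs built from 374 reactions: the median shift of a reaction energy is 4.2 kcal/mol in size, the median change of a difference 0.8 kcal/mol; eight in ten differences change by 1.5 kcal/mol or less; a lower member is named in the gas phase in 468 pairs; in the conductor-like model of acetonitrile that member stays lower in 444, gives way in none, and the call is too close in 24; this pair is part of that count.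

Given a further pair from this class, the difference in the gas phase serves as the estimate in the conductor-like model of acetonitrile, to within 1.5 kcal/mol eight times out of ten; the lower member stays the lower in 444 of 468 pairs that can be ranked; single reaction energies are shifted at least twice as much, 4.2 kcal/mol against 0.8 kcal/mol in the median; the accuracy of the continuum model is not what these counts test.

This pair's own difference changes by 2.3 kcal/mol between the two settings, outside the rule's 1.5 kcal/mol; the ethyl member stays the lower member, in the gas phase and in the conductor-like model of acetonitrile.

How often such an estimate holds was counted on some computed cases of the class; for further cases it may hold less often.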